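`O=[C:3]1[CH:9]=[CH:5][C@@:4]1(F)C1CC1`

The one bond to break is C3-C4, the ring bond that joins the carbonyl carbon to the carbon carrying fluorine. Nothing new forms between atoms that were apart. The other changes sit on bonds already present: C3-C9 rises to a double bond, C5-C4 rises to a double bond, and C9-C5 drops to a single bond. Written with its labels, the step is `O=[C:3]1[CH:9]=[CH:5][C@@:4]1(F)C1CC1>>O=[C:3]=[CH:9]/[CH:5]=[C:4](/F)C1CC1`.

The starting material, `O=[C:3]1[CH:9]=[CH:5][C@@:4]1(F)C1CC1`, is a four-membered ring ketone with one double bond in the ring. Reading the drawing as I would any substrate, I walk round the ring and check what sits on each carbon. The carbonyl carbon C3 carries the oxygen and is joined to C9. C9 is double-bonded to C5, C5 is joined to C4, and C4 is joined back to C3. C9 and C5 each carry one hydrogen. C4 carries no hydrogen: it holds the fluorine and a cyclopropyl group, attached through one of that group's ring carbons, and it is the stereocentre of the molecule as drawn.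

The product, `O=[C:3]=[CH:9]/[CH:5]=[C:4](/F)C1CC1`, is an open chain that runs from the oxygen through C3, C9 and C5 to C4. Its oxygen end is a ketene. C9 and C5 keep their hydrogens. The fluorine and the cyclopropyl group both stay on C4, at the other end of the chain. The stereocentre at C4 is gone in the product, and a stereogenic double bond stands in its place. As drawn, the fluorine lies trans to C9 across that double bond and the cyclopropyl group lies cis to C9. The cyclopropyl group comes through intact, with its three-membered ring as it was.

A card of this reaction's class is counted over 42 reactions that we have computed ourselves, each with a path that joins its two ends; each is, as drawn, an electrocyclic ring opening of a cyclobutenone to a vinylketene; all of them are computed here along the path that forms the new stereogenic double bond in the (E) form, and have an alkyl group as their varied group. At ωB97M-V/def2-TZVP//B3LYP-D3(BJ)/def2-SVP in the gas phase, all energies are electronic; a barrier counts from the minimum at the reactant end of the path. The card's median barrier is 29.1 kcal/mol, and eight of ten of its barriers lie between 25.0 kcal/mol and 33.3 kcal/mol. How far such an estimate carries, the members show: left out in turn and given the median of the others, they are missed by 2.5 kcal/mol on the mean; for 48% of them the estimate lies within two kcal/mol. For this reaction the estimate, the median of the other members, is 29.1 kcal/mol. Computed for this reaction itself, the barrier is 28.5 kcal/mol. Against the card's middle eight tenths this barrier lies inside the span. At 0.6 kcal/mol too high, the estimate's miss is smaller than the card's mean error of 2.5 kcal/mol. At the saddle point, for C3-C4 the card's middle eight tenths run from 2.09 Å to 2.19 Å, the card's estimate is 2.12 Å, the calculated length 2.10 Å. The saddle point is central, judged by how far the bond changes have come.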